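`[CH2:5]=[N+:2]=[N-:9].CC(C)(C)O[CH:3]=[C:7](C)C>>CC(C)(C)O[C@H:3]1[CH2:5][N:2]=[N:9][C:7]1(C)C`

`[CH2:5]=[N+:2]=[N-:9].C[C:7](C)=[CH:3]C1CCCC1>>C[C:7]1(C)[N:9]=[N:2][CH2:5][C@H:3]1C1CCCC1`

Read from left to right, both reactions drawn here are of one class: each is a 1,3-dipolar cycloaddition of a diazo compound to an alkene.

What stays the same in both reactions is the diazo partner and the reacting framework. Diazomethane, drawn with C5 as its methylene end, N2 as the central nitrogen with a formal positive charge and N9 as the terminal nitrogen with a formal negative charge, meets a trisubstituted alkene whose double bond is C3-C7. C7 carries two methyl groups, and C3 carries one hydrogen and one further group. In both members C5-C3 forms and N9-C7 forms, and a ring of five atoms closes: C3, C5, N2, N9 and C7. C5-N2 drops to a single bond, and C3-C7 drops to a single bond. As drawn, neither reaction breaks a bond outright. The one group that is changed is the further group on C3, an atom that gains a bond. In the tert-butoxy member it is a tert-butoxy group, attached to C3 through its oxygen atom. In the cyclopentyl member it is a cyclopentyl ring, attached to C3 through one of its ring carbons. Each product is a cyclic azo compound: N2 and N9 share a double bond, C5 is a methylene group in the ring, C7 keeps both methyl groups, and C3 is a stereocentre bearing the changed group.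

The level B3LYP-D3(BJ)/def2-SVP and the gas phase apply to every barrier here; the two barriers have the same kind of zero: the separated molecules; at 1.0 kcal/mol or less a gap counts as too close to call; both kinds of energy rest on the geometries computed at B3LYP-D3(BJ)/def2-SVP, and the harmonic frequencies are computed there too; the free energies are for 298.15 K, each molecule taken as an ideal gas at 1 atm; at the saddle point the two molecules move as one: of two molecules' translation and rotation only one molecule's is left, and the free energy counts that loss where the electronic energy does not.

In electronic energy, the tert-butoxy member has a barrier of 17.4 kcal/mol and the cyclopentyl member one of 15.2 kcal/mol; the gap is 2.2 kcal/mol, and the lower barrier is the cyclopentyl member's.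

The tert-butoxy member comes to a barrier of 31.0 kcal/mol in free energy, the cyclopentyl member to one of 30.2 kcal/mol; at 0.8 kcal/mol apart the two are too close to call.

From electronic energy to free energy the tert-butoxy member's barrier moves by +13.6 kcal/mol and the cyclopentyl member's by +15.0 kcal/mol; with its sign, as the cyclopentyl member's barrier less the tert-butoxy member's, the gap reads -2.2 kcal/mol and then -0.8 kcal/mol: a move of 1.4 kcal/mol.

With 144 pairs of 164 reactions of this class counted, barriers move by 13.8 kcal/mol in the median, gaps by 0.6 kcal/mol, each taken without its sign; in eight of ten pairs the gap moves by 0.9 kcal/mol at most; 120 of the pairs have a gap that is called in electronic energy: in free energy the order is kept in 116 of these, turned round in none and too close to call in 4; this pair is one of those counted.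

For a further pair of this class, take the gap in electronic energy as the estimate of the gap in free energy, usually to within 0.9 kcal/mol; the barriers themselves move at least twice as far: 13.8 kcal/mol in the median against 0.6 kcal/mol; what is counted is what the change of the kind of energy does to a pair's gap, not the error of the harmonic treatment.

The gap of this pair moves by 1.4 kcal/mol, which lies beyond the 0.9 kcal/mol that covers eight cases of ten; and the order that is called in electronic energy cannot be called in free energy.

How often such an estimate holds was counted on some computed cases of the class; for further cases it may hold less often.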